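`C[C:3]1=[C:7](N)C[C:5](N)=[N:6]N1`

The bonds at stake are C5-C7, C3-N6, C3-C7 and C5-N6, in `C[C:3]1=[C:7](N)C[C:5](N)=[N:6]N1>>C[C@@:3]12N[N:6]1[C@:5]1(N)C[C@@:7]12N`. The bonds that change in this step: a carbon-carbon bond forms, a carbon-nitrogen bond forms, a carbon-carbon double bond becomes a single bond and a carbon-nitrogen double bond becomes a single bond; the members of its class, steps that start from one molecule, drawn from a public data set and recomputed here, share this pattern. In the steps of one class the same bonds change and the same ones share an atom; the members have at most 9 non-hydrogen atoms. The reactant is a single six-membered ring, read round as C3, C7, a methylene carbon, C5, N6 and a second ring nitrogen that carries hydrogen. C3 bears a methyl group and is double-bonded to C7, which bears an amino group. C5 bears the other amino group and is double-bonded to N6. The methylene carbon links C7 to C5, and the hydrogen-bearing nitrogen links N6 to C3. C5-C7 forms across the ring, and so does C3-N6. C3-C7 drops to a single bond, and C5-N6 drops to a single bond. The product, `C[C@@:3]12N[N:6]1[C@:5]1(N)C[C@@:7]12N`, has two new three-membered rings: C3-N6 closes one with the hydrogen-bearing nitrogen, and C5-C7 closes the other with the methylene carbon. C3, C5 and C7 now each bear four single bonds, and N6 bears three, to C3, C5 and the other ring nitrogen. Electronic energies in the gas phase, barriers from the minimum at the reactant end of the path; both levels on geometries from B3LYP-D3(BJ)/def2-SVP. From M06-2X/def2-TZVP to ωB97M-V/def2-TZVP this step's barrier goes from 92.0 kcal/mol to 90.2 kcal/mol: by -1.8 kcal/mol. Its class, 91 steps computed alike, has a median of -1.3 kcal/mol for that change, with eight of ten from -2.8 kcal/mol to +0.5 kcal/mol: this step lies inside that span. The class moves by -1.3 kcal/mol in the median, by less than its allowance; on a single step the median may help or not; for a next step of this class computed alike, add the class's median to its barrier at M06-2X/def2-TZVP and allow 1.8 kcal/mol either way for the barrier at ωB97M-V/def2-TZVP: it held in eight of ten or more of these steps. Taken as it is, this step's barrier at M06-2X/def2-TZVP misses the one at ωB97M-V/def2-TZVP by 1.8 kcal/mol; the sum with the median, 90.7 kcal/mol, is 0.5 kcal/mol off, within the allowance. This step is one of the 91 steps counted.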